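The bonds to be made and broken are named by the atom labels of the reaction as drawn: `N=[C:2](N)[NH2:1].C/[CH:3]=[CH:4]/C>>[H]/N=[C:2](/N)[CH:3](C)[CH:4](C)[NH2:1]`. The steps of one class all share one pattern of changing bonds between the same elements; in this step a carbon-carbon bond forms, a carbon-nitrogen bond forms, a carbon-nitrogen bond breaks and a carbon-carbon double bond becomes a single bond; the members are steps that start from two molecules, taken from a public data set and computed anew. Of a structure only the changing bonds, and which of them have an atom in common, decide on membership; 10 non-hydrogen atoms is the largest member's size.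

C3-C2 forms, C4-N1 forms, C2-N1 breaks and C4-C3 drops to a single bond, all in the same step. One molecule, `N=[C:2](N)[NH2:1]`, is guanidine: its central carbon C2 is bound to three nitrogens, one by a double bond and two by single bonds, and N1 is one of the two amino nitrogens, carrying two hydrogens. The other molecule, `C/[CH:3]=[CH:4]/C`, is a trans alkene: C3 and C4 are joined by the double bond, each bears one methyl group and one hydrogen, and the two methyl groups lie on opposite sides of that bond as drawn. At the saddle point C2, N1, C4 and C3 make up a ring of four atoms. The product, `[H]/N=[C:2](/N)[CH:3](C)[CH:4](C)[NH2:1]`, holds a new carbon-carbon bond and a new carbon-nitrogen bond: C2 now bears C3 where it bore N1, and N1 is an amino nitrogen on C4.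

On geometries from B3LYP-D3(BJ)/def2-SVP throughout: electronic energies in the gas phase, with barriers from the separated molecules. At B3LYP-D3(BJ)/def2-SVP this step's barrier is 59.9 kcal/mol, at ωB97M-V/def2-TZVP 64.8 kcal/mol: a move by +4.9 kcal/mol. The class's own record, 217 steps computed alike: a median move of +3.7 kcal/mol, eight of ten from +2.1 kcal/mol to +5.5 kcal/mol: this step lies inside that span. For a next step of this class computed alike: add the class's median to the barrier at B3LYP-D3(BJ)/def2-SVP and allow for 1.8 kcal/mol: in eight of ten or more of these steps the sum lay that near the barrier at ωB97M-V/def2-TZVP. With nothing added this step's barriers at B3LYP-D3(BJ)/def2-SVP and at ωB97M-V/def2-TZVP lie 4.9 kcal/mol apart; adding the median gives 63.6 kcal/mol and leaves 1.2 kcal/mol: within the allowance. This step is one of the 217 steps counted.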